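Seeing `O=c1o[cH:8][c:9](C(F)(F)F)[cH:4][cH:7]1.[CH:5]#[CH:2]>>O=C1O[C@@H:8]2[C:9](C(F)(F)F)=[CH:4][C@H:7]1[CH:5]=[CH:2]2` on the board, the forecaster thought that the pyrone ring would pay some delocalisation energy on the way to the transition state.

The step drawn here, read from left to right, is a Diels-Alder reaction of a 2-pyrone with an alkyne. Partner A is `O=c1[cH:7][cH:4][c:9](C(F)(F)F)[cH:8]o1`, which bears C4, C7, C8 and C9, and partner B is `[CH:5]#[CH:2]`, which bears C2 and C5.

Let us read the drawing slowly. Partner A is a six-membered ring with one ring oxygen. The carbonyl carbon sits between that oxygen and C7, C8 is bonded to the ring oxygen, and the trifluoromethyl group stands on C9. C4 links C9 to C7. Partner B is a bare triple bond, with one hydrogen on each of C2 and C5. Two bonds form, C7-C5 and C8-C2. The product keeps the ester link between C7 and C8 and is drawn with double bonds at C4-C9 and C5-C2.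

The forecaster reasoned that a triple bond would be a less willing partner than a double bond. The forecaster assumed that the bias of the ring alone would drive the reaction, with no polarising group on partner B. The forecaster judged that the trifluoromethyl group would help slightly and would mostly be a spectator. Both costs should push the barrier above that of a simple open-chain diene with an alkene.

For the two new bonds, the forecaster reasoned that the ring oxygen would make C8 the terminus more ready to bond. The forecaster mistook C7 next to the carbonyl, which is in fact the more nucleophilic terminus of the pyrone, for the poorer nucleophile, and therefore expected C8-C2 to be the shorter bond. On the same reasoning, the trifluoromethyl group beside C8 should damp that bias, so the difference in length should stay moderate. The forecaster assumed that the step would release energy as two sigma bonds form from pi bonds, and that the transition state should not be late. The forecaster concluded that it would be central, with the ring only partly pyramidalised.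

Now we turn to the computed structure. The saddle point has a single imaginary frequency of 533i cm-1, and along the path the bonds change in one stage. At the C7 end we find C7-C5 measuring 2.31 Å at the transition state. The forecast of 2.32 Å for C7-C5 was 0.01 Å too long, which counts as a hit. At the C8 end the optimised structure has C8-C2 measuring 2.16 Å. The forecast of 2.18 Å for C8-C2 was 0.02 Å too long, which counts as a hit. Setting the two side by side on the board, C7-C5 at the transition state, 2.31 Å, is longer than C8-C2, 2.16 Å. In the motion across the saddle point, C7-C5 makes up 41% of the stretching of the two forming bonds in the imaginary mode, and C8-C2 makes up 59% of the stretching of the two forming bonds in the imaginary mode. For scale we look across to the finished bonds, with C7-C5 measuring 1.53 Å at the product end of the path and C8-C2 measuring 1.52 Å.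

How far have the bonds come? We need a common yardstick for that question, and here bond orders are Wiberg bond orders in the IAO basis and charges are IAO charges, at B3LYP-D3(BJ)/def2-SVP. We write up C7-C5 with a bond order of 0.30 at the transition state and C8-C2 with a bond order of 0.36. Partner B keeps C5-C2 with a bond order of 2.53. The ring of partner A shows C4-C9 with a bond order of 1.41, C7-C4 with a bond order of 1.42 and C9-C8 with a bond order of 1.33. C7-C5 has made 30% of its change in bond order, and C8-C2 has made 36% of its change in bond order. On average the two forming bonds stand at 33% of their change in bond order. The blind forecast that the transition state would be central does not hold: this is an early transition state.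

That leaves the energies, and we should fix our convention on the board. The level is M06-2X/def2-TZVP//B3LYP-D3(BJ)/def2-SVP in the gas phase and the energies are given in electronic energy, unless something else is named; a barrier is counted from the separated molecules. Across the whole step the calculation gives a reaction energy in electronic energy between the separate, relaxed molecules of the two sides at M06-2X/def2-TZVP//B3LYP-D3(BJ)/def2-SVP in the gas phase that comes to -37.0 kcal/mol. Next we take the price of bending the two partners into shape, and what their contact pays back. The 21.0 kcal/mol of electronic energy to distort partner A, the 10.9 kcal/mol of electronic energy to distort partner B and the electronic interaction energy of -13.5 kcal/mol between them add up to the barrier of 18.4 kcal/mol in electronic energy above the separated molecules at B3LYP-D3(BJ)/def2-SVP in the gas phase. Comparing the two bills, the electronic distortion energy of partner B at B3LYP-D3(BJ)/def2-SVP in the gas phase, 10.9 kcal/mol, is smaller than that of partner A, 21.0 kcal/mol. The figure we circle on the board is a barrier of 22.5 kcal/mol in electronic energy above the separated molecules at M06-2X/def2-TZVP//B3LYP-D3(BJ)/def2-SVP in the gas phase. The blind forecast of 27.0 kcal/mol for the barrier in electronic energy above the separated molecules at M06-2X/def2-TZVP//B3LYP-D3(BJ)/def2-SVP in the gas phase was 4.5 kcal/mol too high.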